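How high is the barrier for this step? I start from the drawing, and here is what I have: `CN(C)CCCCNC(=O)c1n[c:3]([I:4])c([NH2:2])nc1N.[Cu:1]<-1(<-[n]2ccccc2-c2[n]1cccc2)[N:5]1CCCC1=[O:6]>>[Cu:1]<-1([N:5]2CCCC2=[O:6])([c:3]2c([NH2:2])nc(N)c(n2)C(NCCCCN(C)C)=O)(<-[n]2ccccc2-c2[n]1cccc2)[I:4]`. The source of the structures and energies is a neural network potential, OrbMol v2. I read the metal first. At the start Cu1 holds bipyridine and a deprotonated pyrrolidinone. I look at that ring. It is five-membered, N5 is one of its ring atoms, and O6 sits on the carbonyl carbon beside N5. Then I turn to the other partner. It is a pyrazine ring. C3 is a ring carbon, and it carries I4. The ring carbon next to C3 carries an amino group, and H2 belongs to that group. The ring also holds a second amino group and an amide, and the amide chain ends in a dimethylamino group. I can now name the event. The step is an oxidative addition of an aryl halide to a neutral copper complex. I ask which atoms move. As drawn, Cu1-C3 and Cu1-I4 form while C3-I4 breaks.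

The drawing leaves some things open, and I take them in turn. Do the partners start as separate molecules? The two molecules form one complex at the start. Where does the aryl halide sit in that complex? At the start the aryl halide lies beside the complex and is not bound to Cu1, so the barrier holds its whole approach. What spin do I assign? The complex was computed as a singlet at all three points. Does H2 stay in contact with O6 along the way? H2···O6 is 2.0 Å at all three points.

Now I follow the shape through the three points. How far does C3-I4 stretch? At the saddle point C3-I4 stands at 2.45 Å; it is 2.10 Å in the reactant form and 3.02 Å in the product form. I move to the new bonds at the metal. Cu1-C3 is 2.04 Å in the transition structure and 1.90 Å in the product form. Cu1-I4 goes from 2.54 Å in the transition state to 2.51 Å in the product form. What do the angles at Cu1 do? At the saddle point the angle C3-Cu1-I4 is 64°, in the product form 85°. At the transition state the angle N5-Cu1-C3 is 96°, in the product form 84°. Does N5 stay on the metal? Cu1-N5 goes from 1.98 Å at the saddle to 1.92 Å in the product form.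

I come back to my first question. Before I read any energy, I settle what it contains. OrbMol v2 was fitted to ωB97M-V/def2-TZVPD; a small network trained at that level on like steps corrected the electronic energies. The electronic energies hold no zero-point energy. Energies are gas-phase electronic energy, counted from the first minimum. The step takes a climb of 17.1 kcal/mol to the saddle point. One arrangement and conformer of the partners was followed, and a lower one is not ruled out. Where does the second minimum sit? The second minimum sits 13.8 kcal/mol above the first. I also note a return barrier of 3.3 kcal/mol. One last thing marks the frame of my answer. This is a single step of the cycle, from a complex treated as already formed.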